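Which bonds have to be made and broken, and between which labelled atoms, in `C/[N+:5]([O-:3])=[CH:1]/C#N.C[C:2]#[C:4]Br>>C[N:5]1[O:3][C:4](Br)=[C:2](C)[C@@H:1]1C#N`?

The step drawn here, read from left to right, is a 1,3-dipolar cycloaddition of a nitrone to an alkyne.

Two bonds form: C1-C2 and O3-C4. As drawn, no bond breaks: every pair of atoms joined on the left is still joined on the right. C1-N5 drops to a single bond. C2-C4, drawn triple on the left, is drawn double on the right.

What does the nitrone bring to these changes? In `C/[N+:5]([O-:3])=[CH:1]/C#N` the reacting atoms are C1, N5 and O3, linked in a chain. N5 carries the positive formal charge and a methyl group; it is double-bonded to C1 and single-bonded to O3, which carries the negative formal charge. C1 bears one hydrogen and the cyano group.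

What does the alkyne bring? In `C[C:2]#[C:4]Br` the reacting atoms are C2 and C4, the two ends of the triple bond. C2 bears a methyl group and C4 a bromine atom.

Which end meets which? C1, the carbon with the cyano group, joins C2, the end with the methyl group. O3 joins C4, the end with the bromine atom.

What is new in the product `C[N:5]1[O:3][C:4](Br)=[C:2](C)[C@@H:1]1C#N`? A neutral five-membered ring closes through C1, C2, C4, O3 and N5, and the formal charges of the nitrone are gone. C1 is now a stereocentre, drawn as one enantiomer.

Both barriers are electronic energies in the gas phase, counted from the separated molecules, on geometries from B3LYP-D3(BJ)/def2-SVP. At M06-2X/def2-TZVP this step's barrier is 17.8 kcal/mol, at ωB97M-V/def2-TZVP 16.1 kcal/mol: a move by -1.7 kcal/mol. The 194 steps of its class computed alike show -1.2 kcal/mol in the median for that change, eight of ten between -1.9 kcal/mol and -0.8 kcal/mol: this step lies inside that span. Add the class's median to a barrier at M06-2X/def2-TZVP: in eight of ten or more of these steps the sum lay within 0.7 kcal/mol of the barrier at ωB97M-V/def2-TZVP; on a next step of the class allow for as much. This step's own sum, 16.6 kcal/mol, misses its barrier at ωB97M-V/def2-TZVP by 0.5 kcal/mol: within the allowance.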